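The forecaster's first thought was that the formyl carbon would have to walk from carbon to oxygen with nothing outside the molecule to help it. The starting material is `CC(=O)[C:3](=[O:2])[CH:1]=O`, a chain of three neighbouring carbonyl groups with a methyl group on one end and a hydrogen on the other. C3 is the middle carbonyl carbon, O2 is its oxygen, and C1 is the aldehyde carbon next door. In the drawn product, `CC([O-])=[C:3]=[O+:2][CH:1]=O`, C1 hangs on O2, which bears a formal positive charge, and the oxygen of the acetyl group bears a formal negative charge. Two bonds are redrawn. O2-C1 forms. C3-C1 breaks. C1, C3 and O2 make up a ring of three atoms as the shift goes through.

The forecaster reasoned that a product with separated charges would lie high above the neutral tricarbonyl when no surroundings are there to steady it. It reasoned that the migrating carbon would have to keep hold of both C3 and O2 in a bridged arrangement, and that such a shift should be costly in itself. In the forecaster's view the formyl group would be a reluctant migrator. The forecaster thought that the acetyl group would give no push toward C3 until the end of the shift. A high barrier was therefore expected. The forecaster argued that a product so high in energy should give a transition state that looks like it. C3-C1 was expected to be stretched well beyond a normal bond, and O2-C1 was expected to be close to its final length.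

Now the geometry of the saddle point. The calculation starts with C3-C1 at 1.55 Å at the reactant end of the path, and it ends with O2-C1 at 1.43 Å at the product end of the path. Between these ends it finds O2-C1 at 1.60 Å and C3-C1 at 1.85 Å at the transition state. The structure carries a single imaginary frequency of 431i cm-1, and the motion belongs to the ring: O2-C1 makes up 45% of the stretching of the two forming and breaking bonds in the imaginary mode, while C3-C1 makes up 55% of the stretching of the two forming and breaking bonds in the imaginary mode.

How far have the bonds changed at that point? A word on the bookkeeping: bond orders are Wiberg bond orders in the IAO basis and charges are IAO charges, at B3LYP-D3(BJ)/def2-SVP. The calculation gives a bond order of 0.58 for O2-C1 at the transition state and a bond order of 0.44 for C3-C1. The carbonyl bond inside the ring is touched as well, with a bond order of 1.61 for C3-O2. Counted as progress, the two forming and breaking bonds have made 58% of their change in bond order on average. The calculation also gives a synchronicity of 0.91 at the transition state, and along the path the bonds change in one stage.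

The charges tell where the electrons go on the way up. At the start the calculation has C1 with a charge of 0.21 e at the reactant end of the path and C3 with a charge of 0.28 e. At the top it has C1 with a charge of 0.35 e at the transition state and C3 with a charge of 0.10 e.

What does the climb cost? For the energies, barriers are counted from the minimum at the reactant end of the path; unless something else is named they are given in electronic energy, in the gas phase, at M06-2X/def2-TZVP//B3LYP-D3(BJ)/def2-SVP. The calculation arrives at a barrier of 57.5 kcal/mol in electronic energy above the minimum at the reactant end of the path at M06-2X/def2-TZVP//B3LYP-D3(BJ)/def2-SVP in the gas phase. The other side of the hill is described by a reaction energy of 43.2 kcal/mol in electronic energy between the minima at the two ends of the path at M06-2X/def2-TZVP//B3LYP-D3(BJ)/def2-SVP in the gas phase. A check with other methods is at hand: on this one geometry the barrier in electronic energy above the minimum at the reactant end of the path in the gas phase comes to 59.2 kcal/mol at B3LYP-D3(BJ)/def2-SVP, 57.0 kcal/mol at ωB97M-V/def2-TZVP and 57.5 kcal/mol at M06-2X/def2-TZVP.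

That leaves the guesses, one at a time. On the height of the hill, the blind forecast of 57.0 kcal/mol for the barrier in electronic energy above the minimum at the reactant end of the path at M06-2X/def2-TZVP//B3LYP-D3(BJ)/def2-SVP in the gas phase came out 0.5 kcal/mol too low, which counts as a hit. On the new bond to oxygen, the blind forecast of 1.75 Å for O2-C1 at the transition state came out 0.15 Å too long, which counts as a hit. On the bond that lets go, the forecast of 2.05 Å for C3-C1 came out 0.20 Å too long. On the place of the saddle point along the way, the blind forecast that the transition state would be late does not hold: the saddle point is central.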